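`COC(=O)CS[C:5]([O:1][CH2:8][CH:2]=[CH2:4])=[S:9]`

What is the barrier of this step, and how does its value depend on the kind of energy quoted?

The bond to be made is S9-C4 and the bond to be broken is O1-C8, in the step `COC(=O)CS[C:5]([O:1][CH2:8][CH:2]=[CH2:4])=[S:9]>>COC(=O)CS[C:5](=[O:1])[S:9][CH2:4][CH:2]=[CH2:8]`. As drawn, from left to right, this step is a [3,3] rearrangement of an O-allylic thiono compound to the S-allylic thiolo compound, drawn as one step. In the drawing, C5 carries both O1 and S9, and the three-carbon chain runs C8, C2, C4. Around C5, C5-O1 rises to a double bond and S9-C5 drops to a single bond. Along the chain, C8-C2 rises to a double bond and C2-C4 drops to a single bond. The ester group takes no part in these changes. The reacting atoms S9, C5, O1, C8, C2 and C4 form a ring of six atoms at the transition state, with a boat shape.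

How high does that saddle point stand above the reactant? And how far does its height move from one kind of energy to the next?

Here the level is ωB97M-V/def2-TZVP//B3LYP-D3(BJ)/def2-SVP in the gas phase, energies are told in electronic energy and a barrier is measured from the reactant at its lowest located minimum, save where something else is named. On this footing the step has a barrier that comes to 28.6 kcal/mol above the reactant at its lowest located minimum, in electronic energy at ωB97M-V/def2-TZVP//B3LYP-D3(BJ)/def2-SVP in the gas phase.

The next term to bring in is zero-point energy. The saddle point then carries a barrier that comes to 27.2 kcal/mol above the reactant at its lowest located minimum, in electronic energy with zero-point energy at ωB97M-V/def2-TZVP//B3LYP-D3(BJ)/def2-SVP in the gas phase. Enthalpy comes next, and the calculation reports a barrier that comes to 26.9 kcal/mol above the reactant at its lowest located minimum, in enthalpy at ωB97M-V/def2-TZVP//B3LYP-D3(BJ)/def2-SVP in the gas phase. Free energy is the third kind, and the harmonic treatment yields a barrier that comes to 27.9 kcal/mol above the reactant at its lowest located minimum, in free energy (harmonic, 1 atm) at ωB97M-V/def2-TZVP//B3LYP-D3(BJ)/def2-SVP in the gas phase. The treatment of the low modes is a further choice, and it leads to a barrier that comes to 27.7 kcal/mol above the reactant at its lowest located minimum, in free energy (low modes after Grimme, 1 atm) at ωB97M-V/def2-TZVP//B3LYP-D3(BJ)/def2-SVP in the gas phase.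

One choice remains. The standard state of a free energy for a dissolved species is the reference concentration at which that species is counted, in place of a reference pressure. With the harmonic modes, this choice brings a barrier that comes to 27.9 kcal/mol above the reactant at its lowest located minimum, in free energy (harmonic, 1 M) at ωB97M-V/def2-TZVP//B3LYP-D3(BJ)/def2-SVP in the gas phase. With the low modes after Grimme, it brings a barrier that comes to 27.7 kcal/mol above the reactant at its lowest located minimum, in free energy (low modes after Grimme, 1 M) at ωB97M-V/def2-TZVP//B3LYP-D3(BJ)/def2-SVP in the gas phase.

Where does the step lead? The step ends with a reaction energy that comes to -11.5 kcal/mol between the minima at the two ends of the path, in electronic energy at ωB97M-V/def2-TZVP//B3LYP-D3(BJ)/def2-SVP in the gas phase. The calculation also finds a reaction energy that comes to -10.3 kcal/mol between the minima at the two ends of the path, in electronic energy at B3LYP-D3(BJ)/def2-SVP in the gas phase.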